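How high is the barrier for this step on a nickel centre? Here is the step: `[Ni:4]([Br:3])(<-[C:5]1N(C)C(C)=C(N1C)C)[C@@H:1]([CH2:6]c1ccccc1/C=C1/C(/C(=C/c2ccc(O)c(OC)c2)CC1)=O)C(=O)OC>>[NiH:4]<-1(<-[C:5]2N(C)C(=C(N2C)C)C)([Br:3])<-[CH:6](c2c(cccc2)/C=C2/C(=O)/C(CC2)=C/c2cc(c(cc2)O)OC)=[CH:1]1C(OC)=O`

Both energies and geometries stem from a neural network potential named OrbMol v2. In the starting complex Ni4 carries a tetramethyl imidazolylidene carbene and bromide. Besides those two, Ni4 is bonded to C1, the alkyl carbon. C1 carries a methyl ester and its own hydrogen, and it is bonded to C6. C6 carries H6, a further hydrogen and a benzene ring. On the neighbouring ring carbon, that benzene ring bears an alkene link to a cyclopentanone. The ketone carbon of the cyclopentanone is flanked by alkene carbons on both sides, and the second alkene leads to a benzene ring with a hydroxy group and a methoxy group. The step is the loss of a beta hydrogen from a nickel alkyl to the metal. As drawn, Ni4-H6 forms, and C6-H6 breaks; C6 joins Ni4 as part of the bound alkene. In the end structure the ester still sits on C1, the benzene ring still sits on C6, and the rest of the chain is untouched.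

The picture leaves some things open. Does H6 already touch the metal at the start? Which ligand sits across from which, at either end? How do the ester and the benzene ring sit about the new alkene? At the start H6 and C6 are held by Ni4 in an agostic contact that is not drawn. At the start C1 stands across Ni4 from C5, at the end the former H6 from Br3; rearranged forms were not examined. At the end the two groups on the bound alkene stand on opposite sides of the double bond.

Now the geometry, beginning with the moving hydrogen. In the first minimum C6-H6 comes to 1.21 Å. In the first minimum Ni4-H6 is 1.62 Å, at the saddle point 1.45 Å, in the second minimum 1.44 Å. Next come the carbons of the future alkene. Ni4-C6 is 2.10 Å in the first minimum. Ni4-C1 is 1.91 Å in the first minimum and 2.02 Å at the saddle point. C1-C6 comes to 1.40 Å at the saddle, against 1.48 Å in the first minimum and 1.37 Å in the second minimum. The other ligands on Ni4 come last. In the first minimum Ni4-Br3 is 2.29 Å, at the saddle point 2.35 Å, in the second minimum 2.38 Å. Ni4-C5 is 1.93 Å in the first minimum, 1.89 Å at the saddle and 1.86 Å in the second minimum. No length is given for C6-H6 in the transition structure, where the method is less certain.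

OrbMol v2 was fitted to ωB97M-V/def2-TZVPD, and a small network taught at this level on similar steps corrected the electronic energies. The complex was taken as a singlet throughout. Values are gas-phase electronic energy, measured from the first minimum. Back to the opening question: the path runs through a saddle point 5.3 kcal/mol above the start. A single initial conformer lies behind the barrier. The end lies 4.2 kcal/mol above the start. The remaining steps of the cycle were not computed. How firmly does the end structure hold on to its hydrogen, then? One barrier of the step, forward or back, is near the error of the method. The electronic energies contain no zero-point energy, and a hydrogen moves in this step. The reverse barrier stays below one kcal/mol once zero-point energy is added.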